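The bonds to be made and broken are named by the atom labels of the reaction as drawn: `C[N:6](C)[C:9](=[O:2])[C:5](=O)NO>>[O+:2]#[C-:9].C[N:6](C)[C:5](=O)NO`. N6-C5 has to form, and C5-C9 and N6-C9 have to break. What is called its class here: steps of two public data sets, computed anew, whose bonds form, break and change in order between the same elements and in the same pattern as this one's.

The reactant is a neutral open chain with no ring in it, built on two carbonyl carbons joined to each other by C5-C9. C9 carries the carbonyl oxygen O2 and the amide nitrogen N6, and N6 bears two methyl groups. C5 carries a carbonyl oxygen of its own, which has no label, and a second nitrogen, which bears one hydrogen and one hydroxyl group. In the drawing C9 has three neighbours, O2, N6 and C5, and C5 has three as well; neither carbon bears a hydrogen. The bonds of the hydroxyamino end and of the two methyl groups stand outside the list of bonds that change, as does the carbonyl oxygen on C5. The four labelled atoms are N6, C5, C9 and O2. N6 has to leave C9 and take up a place on C5, while C9 and O2 leave the chain as a unit. At the saddle point three of these four labelled atoms, N6, C5 and C9, form a ring, and C9-O2 lies outside it. Two products are drawn. One is carbon monoxide, in which C9-O2 is drawn as a triple bond, with a formal negative charge on C9 and a formal positive charge on O2. The other is a urea: C5 now bears N6, which keeps its two methyl groups, along with the unlabelled oxygen and the hydroxyamino nitrogen.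

Counted from the minimum at the reactant end of the path: electronic energies, gas phase, geometries from B3LYP-D3(BJ)/def2-SVP throughout. This step's barrier is 74.1 kcal/mol at B3LYP/def2-SVP and 73.0 kcal/mol at B3LYP-D3(BJ)/def2-SVP: it moves by -1.1 kcal/mol. In its class, 58 steps computed alike, the same change comes to -0.6 kcal/mol in the median and to between -1.3 kcal/mol and -0.1 kcal/mol in eight of ten: this step lies inside that span. A next step of this class computed alike: its barrier at B3LYP/def2-SVP plus the class's median, give or take 0.7 kcal/mol, is what to expect at B3LYP-D3(BJ)/def2-SVP: it held in eight of ten or more of these steps. This step's own sum, 73.5 kcal/mol, misses its barrier at B3LYP-D3(BJ)/def2-SVP by 0.5 kcal/mol: within the allowance; with nothing added the two barriers lie 1.1 kcal/mol apart; this step is itself among the 58 steps counted.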